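`[CH2:2]=[O+:5][O-:7].COC(=O)CC1([OH:6])CCCC1`

The bonds at stake are C2-O6, O7-H6 and O6-H6, in the reaction drawn as `[CH2:2]=[O+:5][O-:7].COC(=O)CC1([OH:6])CCCC1>>COC(=O)CC1([O:6][CH2:2][O:5][OH:7])CCCC1`. As drawn, from left to right, this step is an addition of the O-H bond of a single water or alcohol molecule across a carbonyl oxide, computed in the gas phase. Partner A is `[CH2:2]=[O+:5][O-:7]`, which bears C2, O5 and O7, and partner B is `COC(=O)CC1([OH:6])CCCC1`, which bears H6 and O6.

The drawing can be read atom by atom. C2 is the only carbon of partner A and carries two hydrogens; it is doubly bonded to O5, which carries the formal positive charge, and O5 is bonded to O7, which carries the formal negative charge. In partner B, the hydroxyl oxygen O6 stands on a ring carbon, and that same carbon bears a methylene group with the ester group on it. The ring of partner B has five members. On the way to the product, C2-O6 forms, O7-H6 forms, O6-H6 breaks and C2-O5 drops to a single bond. The product carries no formal charge, and its chain runs from the ring carbon through O6, C2, O5 and O7 to H6.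

Three matters are open. How far apart do the reacting atoms stand at the saddle point, how far has each bond come there, and which partner gives electrons?

The optimised saddle point has 2.00 Å for C2-O6 and 1.51 Å for O7-H6 and 1.06 Å for O6-H6 at the transition state. For comparison, the minima on either side of it have an O6-H6 distance of 0.99 Å at the reactant end of the path, a C2-O6 distance of 1.40 Å at the product end of the path and an O7-H6 distance of 0.97 Å.

To put the progress of each bond on one scale, by bond order is meant the Wiberg bond order in the IAO basis, by charge the IAO charge, at B3LYP-D3(BJ)/def2-SVP. C2-O6 stands at 34% of its change in bond order at the transition state. For the two bonds to H6, O7-H6 stands at 16% of its change in bond order, and O6-H6 stands at 16% of its change in bond order. Along the path O7-H6 and O6-H6 change together. The three forming and breaking bonds have made 22% of their change in bond order on average at the transition state, and this is an early transition state. The path runs in one stage.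

Which partner, then, gives electrons? The calculation has a charge of -0.59 e on O6 at the reactant end of the path beside a charge of -0.47 e on O6 at the transition state. The other oxygen shows a charge of -0.45 e on O7 at the reactant end of the path beside a charge of -0.49 e on O7 at the transition state. Among the frontier orbitals, the gap from the HOMO of partner B to the LUMO of partner A at B3LYP-D3(BJ)/def2-SVP, 4.5 eV, is smaller than the gap from the HOMO of partner A to the LUMO of partner B at B3LYP-D3(BJ)/def2-SVP, 6.6 eV.

The energies come next. Here the level is ωB97M-V/def2-TZVP//B3LYP-D3(BJ)/def2-SVP in the gas phase, energies are told in electronic energy with zero-point energy and a barrier is measured from the complex of the two partners, save where something else is named. How high is the climb to the saddle point? The calculation gives a barrier that comes to 8.5 kcal/mol in electronic energy with zero-point energy above the complex of the two partners at ωB97M-V/def2-TZVP//B3LYP-D3(BJ)/def2-SVP in the gas phase.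

What does it cost to bend each partner into its shape at the saddle point? In the computed structures, the electronic distortion energy of partner A at B3LYP-D3(BJ)/def2-SVP in the gas phase, 13.0 kcal/mol, and that of partner B, 12.8 kcal/mol, are about the same. Against this cost stands an electronic interaction energy of -34.3 kcal/mol between the two distorted partners at the transition state at B3LYP-D3(BJ)/def2-SVP in the gas phase.

Where does the step end? The computed path closes with a reaction energy of -33.0 kcal/mol in electronic energy with zero-point energy between the minima at the two ends of the path at ωB97M-V/def2-TZVP//B3LYP-D3(BJ)/def2-SVP in the gas phase.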